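Bonds to make and change in `C[C:8]#[N+:4][O-:9].COC(=O)C1=CC(=O)[CH:3]=[CH:6]C1=O>>COC(=O)C1=CC(=O)[C@H:3]2[O:9][N:4]=[C:8](C)[C@H:6]2C1=O`: C8 of the small molecule forms a new bond to C6 of the ring, O9 forms a new bond to C3, C6-C3 drops to a single bond, and C8-N4 goes from triple to double. The small molecule is acetonitrile oxide: a methyl group sits on C8, C8 is triple-bonded to N4, N4 carries the formal plus charge, and O9 on N4 carries the formal minus. The other molecule is a quinone, a six-membered carbon ring with two ketone carbonyls across from each other and two ring double bonds between them. C3 and C6 are the two ends of one of those double bonds, each with one hydrogen and each joined directly to a ketone carbon. The other ring double bond has a methyl ester on one carbon and a hydrogen on the other. Note for later: the ketone carbon on C6 is the one joined to the ester-bearing carbon, and the ketone carbon on C3 is joined to the ring carbon with the hydrogen. New in the product is a five-membered ring of C3, O9, N4, C8 and C6, where C3 now bears O9 and C6 now bears C8.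

Of this reaction's class 35 reactions are computed by us and summarised on a card (the numbers of one class's reactions, counted together); each is, as drawn, a 1,3-dipolar cycloaddition of a nitrile oxide to an alkene; without exception they pair a nitrile oxide with a 2-substituted 1,4-benzoquinone; they have 14 to 18 non-hydrogen atoms in all. A barrier counts from the separated molecules; all energies are electronic, at ωB97M-V/def2-TZVP//B3LYP-D3(BJ)/def2-SVP in the gas phase. The card's median barrier is 8.8 kcal/mol, and eight of ten of its barriers lie between 6.0 kcal/mol and 11.1 kcal/mol. With each member left out in turn, the median of the others misses its barrier by 1.9 kcal/mol on the mean and comes within two kcal/mol for 57% of them. This reaction's own estimate, made without it, is 8.8 kcal/mol. The calculation on this reaction itself puts the barrier at 6.4 kcal/mol. That lies inside the span of the card's middle eight tenths. At 2.4 kcal/mol too high, the estimate's miss is larger than the card's mean error of 1.9 kcal/mol. At the saddle point, C8-C6 spans 2.09 Å to 2.20 Å over the card's middle eight tenths, is estimated at 2.14 Å and calculated at 2.14 Å; O9-C3 spans 2.16 Å to 2.37 Å over the card's middle eight tenths, is estimated at 2.26 Å and calculated at 2.21 Å.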